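In `O=Cc1cc[c:8]([O:5]/[CH:4]=[N:9]/c2ccccc2)cc1`, the oxygen O5 joins two parts of the molecule: C8 of a benzene ring with a formyl group para to it, and C4, which carries one hydrogen and a double bond to N9. N9 bears a phenyl ring. The reaction as drawn is `O=Cc1cc[c:8]([O:5]/[CH:4]=[N:9]/c2ccccc2)cc1>>O=Cc1cc[c:8]([N:9](c2ccccc2)[CH:4]=[O:5])cc1`. The formyl-bearing ring moves from O5 to N9, so C8-N9 forms and C8-O5 breaks. O5-C4 rises to a double bond, and C4-N9 drops to a single bond. The step drawn here, read from left to right, is a Chapman rearrangement.

The forecaster reasoned that N9 would attack C8 as an internal nucleophile and would disrupt the ring at the transition state. It argued that the four-membered arrangement would force tight angles around C4 and would make the step costly. The formyl group should accept negative charge from the ring through conjugation, and it should lower the barrier by no dramatic amount. The phenyl on N9 should make that nitrogen a somewhat weaker nucleophile, and it should also stabilise developing positive character there. The forecaster expected a clearly downhill step. It reasoned that the product carbonyl would gain strong stabilisation from the nitrogen lone pair, whereas the reactant would hold only a weaker carbon-nitrogen double bond.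

What follows is electronic energy at ωB97M-V/def2-TZVP on geometries from B3LYP-D3(BJ)/def2-SVP in the gas phase wherever nothing else is named, with each barrier counted from the reactant at its lowest located minimum. For the saddle point, the calculation gives a 41.2 kcal/mol barrier in electronic energy above the reactant at its lowest located minimum at ωB97M-V/def2-TZVP//B3LYP-D3(BJ)/def2-SVP in the gas phase. The blind forecast of 33.0 kcal/mol for the barrier in electronic energy above the reactant at its lowest located minimum at ωB97M-V/def2-TZVP//B3LYP-D3(BJ)/def2-SVP in the gas phase was 8.2 kcal/mol too low.

The minimum at the reactant end of the path is a second starting point, and from it the count yields a 41.2 kcal/mol barrier in electronic energy above the minimum at the reactant end of the path at ωB97M-V/def2-TZVP//B3LYP-D3(BJ)/def2-SVP in the gas phase.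

The next question is what the choice of method does to the climb. Keeping the structures of the saddle point and of the minima on both sides as B3LYP-D3(BJ)/def2-SVP gave them, the barrier in electronic energy above the reactant at its lowest located minimum in the gas phase is 41.6 kcal/mol at B3LYP-D3(BJ)/def2-SVP, 41.3 kcal/mol at B3LYP-D3(BJ)/6-31G(d), 43.5 kcal/mol at M06-2X/6-311+G(d,p), 38.9 kcal/mol at PBE0-D3(BJ)/def2-TZVP and 41.2 kcal/mol at ωB97M-V/def2-TZVP. Taken one at a time, going from B3LYP-D3(BJ)/def2-SVP to B3LYP-D3(BJ)/6-31G(d)//B3LYP-D3(BJ)/def2-SVP, in electronic energy in the gas phase, moves the barrier, counted from the reactant at its lowest located minimum, by 0.4 kcal/mol, which counts as about the same. Next, going from B3LYP-D3(BJ)/def2-SVP to M06-2X/6-311+G(d,p)//B3LYP-D3(BJ)/def2-SVP, in electronic energy in the gas phase, raises the barrier, counted from the reactant at its lowest located minimum, by 1.9 kcal/mol. Finally, going from B3LYP-D3(BJ)/def2-SVP to PBE0-D3(BJ)/def2-TZVP//B3LYP-D3(BJ)/def2-SVP, in electronic energy in the gas phase, lowers the barrier, counted from the reactant at its lowest located minimum, by 2.7 kcal/mol.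

What remains is where the step leads, the product `O=Cc1ccc(N(C=O)c2ccccc2)cc1`. The step has a reaction energy in electronic energy between the minima at the two ends of the path at ωB97M-V/def2-TZVP//B3LYP-D3(BJ)/def2-SVP in the gas phase that comes to -17.3 kcal/mol. The geometry's own method gives a reaction energy in electronic energy between the minima at the two ends of the path at B3LYP-D3(BJ)/def2-SVP in the gas phase that comes to -17.6 kcal/mol. The separate molecules show a reaction energy in electronic energy between the separate, relaxed molecules of the two sides at ωB97M-V/def2-TZVP//B3LYP-D3(BJ)/def2-SVP in the gas phase that comes to -17.5 kcal/mol. The blind forecast of -18.0 kcal/mol for the reaction energy in electronic energy between the separate, relaxed molecules of the two sides at ωB97M-V/def2-TZVP//B3LYP-D3(BJ)/def2-SVP in the gas phase was 0.5 kcal/mol too low, which counts as a hit.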